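The bonds to be made and broken in `CCC[CH2:2][CH2:8][N+:7](C)(C)[CH2-:4]>>C[N:7](C)[CH3:4].CCC[CH:2]=[CH2:8]` are H2-C4, H2-C2 and C8-N7. As drawn, from left to right, this step is an alpha',beta elimination of a free ammonium ylide over five centres, the ylide carbon taking the beta hydrogen, giving an alkene and a tertiary amine. The reactant, `CCC[CH2:2][CH2:8][N+:7](C)(C)[CH2-:4]`, carries a formal positive charge on N7 and a formal negative charge on C4, a methylene end bound directly to N7. Besides C4, N7 bears two methyl groups and C8, the methylene carbon at the head of the pentyl chain. C2, bound to C8, bears H2 and a propyl group. H2-C2 breaks, H2-C4 forms, C8-N7 breaks, and C2-C8 rises to a double bond. In `C[N:7](C)[CH3:4]`, C4 is now a methyl group and N7 is neutral, bearing three methyl groups; in `[CH2:8]=[CH:2]CCC`, C2 and C8 are the two ends of the new double bond. Counted from the reactant at its lowest located minimum: electronic energies, gas phase, geometries from B3LYP-D3(BJ)/def2-SVP throughout. This step's barrier reads 6.6 kcal/mol at B3LYP-D3(BJ)/def2-SVP and 7.9 kcal/mol at B3LYP-D3(BJ)/def2-TZVP, a move by +1.3 kcal/mol. In its class the 35 steps computed alike have a median move of +0.9 kcal/mol; eight of ten of those steps lie between +0.4 kcal/mol and +1.4 kcal/mol: this step lies inside that span. Take the barrier at B3LYP-D3(BJ)/def2-SVP of a next step computed alike and add the median of its class; the barrier at B3LYP-D3(BJ)/def2-TZVP should lie within 0.5 kcal/mol of that: of the steps counted, eight of ten or more bear that out. With nothing added this step's barriers at B3LYP-D3(BJ)/def2-SVP and at B3LYP-D3(BJ)/def2-TZVP lie 1.3 kcal/mol apart; adding the median gives 7.5 kcal/mol and leaves 0.4 kcal/mol: within the allowance. This step is itself among the 35 steps counted.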